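`CO[C:7]1=[N:9][C@H:3](C(C)(C)C)[CH2:5]1>>CO[C:7](/[N:9]=[CH:3]/C(C)(C)C)=[CH2:5]`

`CO[C:7]1=[N:9][C@H:3](C2OCCO2)[CH2:5]1>>CO[C:7](/[N:9]=[CH:3]/C1OCCO1)=[CH2:5]`

The pair shown is made of two reactions of a single class: from left to right as drawn, a four-electron ring opening of a 1-azetine each time.

The single change between the two structures is the group on C3: the tert-butyl member carries a tert-butyl group there, and the 1,3-dioxolan-2-yl member carries a 1,3-dioxolan-2-yl group, bonded through the ring carbon that stands between its two oxygen atoms. The left-hand side of each reaction is a four-membered ring of one nitrogen atom and three carbon atoms. Around that ring, C7 is doubly bonded to N9, N9 is bonded to C3, C3 to C5, and C5 to C7, and a methoxy group stands on C7. The right-hand side of each reaction is an open chain. The C5-C3 bond is gone, so the ring no longer exists. C5-C7 is a double bond on the right-hand side, with C5 as a methylene end. N9-C3 is a double bond there as well, and C7-N9 is a single bond. On the left-hand side, the changed group sits directly on C3, a ring atom bonded to both C5 and N9. On the right-hand side, it sits directly on C3, now the carbon end of the N9-C3 double bond.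

One definition serves both members: right-hand side less left-hand side, taken between the reactant and the product, each at its lowest located minimum; lower means further towards the negative; at 1.0 kcal/mol or less apart, two reaction energies are too close to call; what is compared throughout is the electronic reaction energy in the gas phase; reactants and products keep the structures optimised at B3LYP-D3(BJ)/def2-SVP, at whichever level their energy is computed.

The reaction energies at M06-2X/def2-TZVP are 2.2 kcal/mol (the tert-butyl member) and 7.0 kcal/mol (the 1,3-dioxolan-2-yl member); the two differ by 4.8 kcal/mol, with the tert-butyl member the lower.

At ωB97M-V/def2-TZVP, 4.3 kcal/mol is computed as the reaction energy of the tert-butyl member, 9.1 kcal/mol as that of the 1,3-dioxolan-2-yl member, so that the tert-butyl member lies 4.8 kcal/mol lower.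

The 1,3-dioxolan-2-yl member's reaction energy less the tert-butyl member's equals the energy of an exchange on paper, in which the 1,3-dioxolan-2-yl member's reaction runs forwards and the tert-butyl member's backwards.

The tert-butyl member's reaction energy shifts by +2.1 kcal/mol between M06-2X/def2-TZVP and ωB97M-V/def2-TZVP; the 1,3-dioxolan-2-yl member's shifts by +2.1 kcal/mol: the difference stays at +4.8 kcal/mol, the same to the tenth.

For this class the count runs over 399 pairs, which draw on 336 reactions: the median shift of a reaction energy is 2.1 kcal/mol in size, the median change of a difference 0.2 kcal/mol; eight in ten differences change by 0.6 kcal/mol or less; a lower member can be named at M06-2X/def2-TZVP in 296 pairs: at ωB97M-V/def2-TZVP the same member is lower in 273, the other in none, and the call is too close in 23; that count includes this pair.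

If the pair is a new one of this class, no correction is applied: the difference at M06-2X/def2-TZVP is taken over at ωB97M-V/def2-TZVP, and eight times out of ten that misses by 0.6 kcal/mol or less; the lower member stays the lower in 273 of 296 pairs that can be ranked; single reaction energies are shifted at least twice as much, 2.1 kcal/mol against 0.2 kcal/mol in the median; the counts compare one setting with the other and give no verdict on either level.

In this pair the difference is the same to the tenth at both settings, within the rule's 0.6 kcal/mol; the tert-butyl member stays the lower member, at M06-2X/def2-TZVP and at ωB97M-V/def2-TZVP.

How often such an estimate holds was counted on some computed cases of the class; for further cases it may hold less often.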